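`Fc1ccc(-c2n[nH]cc2[CH:2]=[O:4])cc1.[FeH2:7]<-1<-2(<-[C-]#[O+])<-[P](c3ccccc3)(c3ccccc3)CC[NH:6]2CC[P:1]1(c1ccccc1)c1ccccc1`

The organic partner, a pyrazole carbaldehyde, carries its formyl group C2-O4 on a ring carbon beside the carbon bearing a fluorophenyl group, and it enters the step with an iron carbonyl dihydride pincer complex: `Fc1ccc(-c2n[nH]cc2[CH:2]=[O:4])cc1.[FeH2:7]<-1<-2(<-[C-]#[O+])<-[P](c3ccccc3)(c3ccccc3)CC[NH:6]2CC[P:1]1(c1ccccc1)c1ccccc1>>[FeH+:7]<-1<-2(<-[P:1](CC[NH:6]2CC[P]1(c1ccccc1)c1ccccc1)(c1ccccc1)c1ccccc1)<-[C-]#[O+].Fc1ccc(-c2n[nH]cc2[CH2:2][O-:4])cc1`. The step is the shift of a hydride from a pincer complex of iron to a carbonyl group, as far as the ion pair. By the drawing, C2-H7a forms while Fe7-H7a breaks. OrbMol v2 (a neural network potential) provided both energies and geometries. In the starting complex Fe7 carries carbon monoxide and an amine pincer with two diphenylphosphino arms. Each arm runs from N6 through an ethane bridge to phosphorus and closes a five-membered ring with Fe7. The hydrogens H7b and H7a sit on Fe7, and N6 bears H6. In the drawn end, C2 carries the former H7a, O4 bears the negative charge, and Fe7 bears the positive charge. What part does H6 take in the step? How far has H7a travelled at the top of the barrier, and does it part from Fe7 in the final form? The three points answer in turn. At the start the two drawn molecules make up one complex. No bond lengths are given for the start and the end, as too few were checked. For the moving hydrogen, C2-H7a is 1.58 Å at the top of the barrier, and Fe7-H7a is 1.65 Å at the top of the barrier. Around the formyl group, O4···H6 is 1.88 Å at the top of the barrier, and O4-C2 is 1.26 Å at the top of the barrier. N6-H6 is 1.03 Å at the top of the barrier, and Fe7-H7b is 1.53 Å at the top of the barrier. Fe7-P1 is 2.20 Å at the top of the barrier, and at the top of the barrier Fe7-N6 measures 2.06 Å. H6 stays on N6, and at the end it holds O4 in an ion pair, and its own move was not followed. At the end H7a still bridges to Fe7, a contact that is not drawn. OrbMol v2 approximates ωB97M-V/def2-TZVPD, and a small network trained at that level on like steps corrected the electronic energies. The complex was taken as a singlet throughout. Values are gas-phase electronic energy, counted from the starting minimum. The forward step has a barrier of 6.8 kcal/mol. The barrier starts from one arrangement and conformer of the partners, and a lower one is not ruled out. The second minimum sits 3.5 kcal/mol above the first, and the final form faces a barrier of 3.3 kcal/mol for the way back. Zero-point energy is left out of the electronic energies, and a hydrogen moves in this step.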